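`[CH:9]#[N+:4][O-:3].C1CC[C:1](=[S:7])CC1>>C1CC[C:1]2(CC1)[O:3][N:4]=[CH:9][S:7]2`

`C=C[C:9]#[N+:4][O-:3].C1CC[C:1](=[S:7])CC1>>C=C[C:9]1=[N:4][O:3][C:1]2(CCCCC2)[S:7]1`

One class holds both reactions shown: taken from left to right as drawn, either one is a 1,3-dipolar cycloaddition of a nitrile oxide to a thiocarbonyl group.

Same in both the hydrogen member and the vinyl member: one partner on the left-hand side is the thiocarbonyl compound, a six-membered carbon ring with S7 double-bonded to its ring atom C1. Beside it stands the nitrile oxide, the chain C9, N4, O3, with C9 triple-bonded to N4, a formal plus on N4 and a formal minus on O3. The right-hand side of each reaction is one molecule with no formal charges. Two bonds are new there: C9-S7 and O3-C1. They close a five-membered ring of C1, O3, N4, C9 and S7, and C1 belongs to that ring and to the six-membered carbon ring. No pair of bonded atoms comes apart. S7-C1 drops to a single bond, and C9-N4 is drawn double on the right-hand side. The one changed group is the substituent on C9: a hydrogen atom in the hydrogen member, a vinyl group in the vinyl member. On the left-hand side it stands on the carbon end of the nitrile oxide; on the right-hand side it stands on C9 of the new ring, between N4 and S7. Either way it is directly on an atom whose bonds change.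

Two reaction energies within 1.0 kcal/mol of each other are too close to call; otherwise the more negative one is named as the lower; the four numbers rest on the structures optimised at B3LYP-D3(BJ)/def2-SVP; neither the kind of energy nor the medium changes: each number is an electronic reaction energy in the gas phase; for both members the reaction energy is taken between the separate, relaxed molecules of the two sides, right-hand side less left-hand side. The reaction energies at B3LYP-D3(BJ)/def2-SVP are -42.1 kcal/mol (the hydrogen member) and -42.7 kcal/mol (the vinyl member): a difference of 0.6 kcal/mol, too close to call. Taken at ωB97M-V/def2-TZVP, the reaction energy is -48.4 kcal/mol in the hydrogen member's case and -49.8 kcal/mol in the vinyl member's: a difference of 1.4 kcal/mol, and the vinyl member lies lower. Subtracting the hydrogen member's reaction energy from the vinyl member's gives the energy of a formal exchange: the vinyl member's reaction forwards, the hydrogen member's backwards. Putting ωB97M-V/def2-TZVP in place of B3LYP-D3(BJ)/def2-SVP shifts the hydrogen member's reaction energy by -6.3 kcal/mol and the vinyl member's by -7.1 kcal/mol; with its sign, the difference is -0.6 kcal/mol before and -1.4 kcal/mol after the change, 0.8 kcal/mol apart. The count for this class covers 83 pairs built from 59 reactions: one reaction energy shifts by 7.5 kcal/mol and a pair's difference by 0.8 kcal/mol (median sizes); in eight pairs out of ten the difference changes by 1.4 kcal/mol at most; a lower member is named at B3LYP-D3(BJ)/def2-SVP in 55 pairs; at ωB97M-V/def2-TZVP that member stays lower in 50, gives way in none, and the call is too close in 5; this pair is one of the pairs counted for the class. For a pair of the class that was not counted, take the difference as it stands at B3LYP-D3(BJ)/def2-SVP and use that value at ωB97M-V/def2-TZVP: eight pairs out of ten stay within 1.4 kcal/mol; the lower member stays the lower in 50 of 55 pairs that can be ranked; one reaction energy alone shifts by 7.5 kcal/mol in the median, at least double the 0.8 kcal/mol of a difference; the accuracy of either level is not what these counts test. Carried over unchanged, this pair's difference would be off by 0.8 kcal/mol, within the 1.4 kcal/mol allowed; the call is too close at B3LYP-D3(BJ)/def2-SVP; at ωB97M-V/def2-TZVP the lower reaction energy belongs to the vinyl member.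

How often such an estimate holds was counted on some computed cases of the class; for further cases it may hold less often.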